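Study notes on one step, for later. The forecaster saw only the structures, the bonds that change, the level, the medium and what was asked. It saw no number of the calculation.

The step as drawn: `Fc1c(F)c(F)c([C:6]([CH2:9][CH2:5][CH:4]=[CH2:8])=[CH2:3])c(F)c1F>>Fc1c(F)c(F)c([C:6](=[CH2:9])[CH2:3][CH2:8][CH:4]=[CH2:5])c(F)c1F`

As drawn, from left to right, this step is a Cope rearrangement.

The molecules on the two sides of this step are the same, though atoms have changed places: the step is degenerate.

Reading the labels of the reactant, C3 is doubly bonded to C6, C6 is joined to C9, C9 to C5, C5 to C4, and C4 is doubly bonded to C8. The pentafluorophenyl group stands on C6. C5-C9 breaks and C8-C3 forms. C4-C5 rises to a double bond and C9-C6 rises to a double bond, while C8-C4 drops to a single bond and C6-C3 drops to a single bond.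

Now the forecast. The forecaster reasoned that the same molecule on both sides should put the transition state midway. It expected the breaking and forming bonds to have nearly equal lengths. The forecaster argued that the pentafluorophenyl group should conjugate with partial radical character at C6. That conjugation would pull both partial bonds shorter than in the unsubstituted parent and would lower the barrier somewhat. The forecaster thought the fluorines would make the ring electron-poor, but it judged that delocalisation onto the ring's pi system should still work. The boat path was expected to cost energy against a chair path. The boat should also keep the end contacts a little longer than a chair would. The forecaster concluded that the aryl tightening and the boat loosening should leave both partial bonds nearly equal and of intermediate length. The barrier was expected to carry both the aryl relief and the boat penalty.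

Now the calculation. For everything below, unless the sentence names something else, read every energy as electronic energy with zero-point energy at ωB97X-D/def2-TZVP on geometries from B3LYP-D3(BJ)/def2-SVP in the gas phase and every barrier as measured from the reactant at its lowest located minimum. The transition state computed for this step is a boat. For the balance of the step there is a 0.0 kcal/mol reaction energy between the reactant and the product, each at its lowest located minimum, in electronic energy with zero-point energy at ωB97X-D/def2-TZVP//B3LYP-D3(BJ)/def2-SVP in the gas phase. The climb to the saddle point comes out as a barrier of 45.4 kcal/mol above the reactant at its lowest located minimum, in electronic energy with zero-point energy at ωB97X-D/def2-TZVP//B3LYP-D3(BJ)/def2-SVP in the gas phase. The blind forecast of 38.0 kcal/mol for the barrier in electronic energy with zero-point energy above the reactant at its lowest located minimum at ωB97X-D/def2-TZVP//B3LYP-D3(BJ)/def2-SVP in the gas phase was 7.4 kcal/mol too low.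

The saddle point itself carries a single imaginary frequency of 518i cm-1. Of the stretching of the two forming and breaking bonds in the imaginary mode, C8-C3 makes up 51%, and of the stretching of the two forming and breaking bonds in the imaginary mode, C5-C9 makes up 49%. Along the path the bonds change in one stage.

Next, the geometry of the forming bond. The path ends with C8-C3 measuring 1.53 Å at the product end of the path, and the optimised saddle point has C8-C3 measuring 2.16 Å at the transition state. The forecast of 1.98 Å for C8-C3 was 0.18 Å too short.

The breaking bond is the mirror question. The path opens with C5-C9 measuring 1.54 Å at the reactant end of the path, and the saddle point shows C5-C9 measuring 2.16 Å at the transition state. The forecast of 1.96 Å for C5-C9 was 0.20 Å too short. Side by side, C8-C3 at the transition state, 2.16 Å, and C5-C9, 2.16 Å, are about the same.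

One convention for what comes next: by bond order is meant the Wiberg bond order in the IAO basis, by charge the IAO charge, at B3LYP-D3(BJ)/def2-SVP. The two bonds that form and break carry a bond order of 0.43 for C8-C3 at the transition state and a bond order of 0.44 for C5-C9. Around C4 the saddle point has a bond order of 1.46 for C4-C5 and a bond order of 1.46 for C8-C4. Around C6 it has a bond order of 1.41 for C9-C6 and a bond order of 1.41 for C6-C3.

Charges on the four chain carbons whose sigma bonds change, each reactant value beside its saddle-point value: C8 starts with -0.29 e on C8 at the reactant end of the path and has -0.26 e on C8 at the transition state. C3 starts with -0.28 e on C3 at the reactant end of the path and has -0.26 e on C3 at the transition state. C5 starts with -0.23 e on C5 at the reactant end of the path and has -0.27 e on C5 at the transition state. C9 starts with -0.24 e on C9 at the reactant end of the path and has -0.26 e on C9 at the transition state.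

Last question: where on the path does the saddle point stand? C8-C3 has covered 43% of the way to its product bond order, and C5-C9 has covered 56% of the way to its product bond order. On average the two forming and breaking bonds stand at 50% of their change in bond order. The blind forecast that the transition state would be central holds: the saddle point is central.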